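`C/[CH:8]=[CH:4]\N.N=[C:3]=[O:2]`

Two bonds have to be made here. C8-C3 forms and C4-O2 forms. I start from `C/[CH:8]=[CH:4]\N` and `N=[C:3]=[O:2]` and I want `[H]/N=[C:3]1/[O:2][CH:4](N)[CH:8]1C`.

Let me read the atoms. C8 carries the methyl group. C4 carries the amino group. The two are joined by a double bond in the alkene. C3 is the middle carbon of the other molecule, with O2 on one side and the nitrogen on the other. In the product C8 is tied to C3 and C4 is tied to O2. C4-C8 drops to a single bond. C3-O2 drops to a single bond. The nitrogen on C3 keeps its double bond and stays outside.

Now I count the reacting atoms at the saddle point: C8, C3, O2, C4. They form a ring of four atoms there. Both new bonds are made in the same step.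

The geometries come from B3LYP-D3(BJ)/def2-SVP: the saddle point and the minima on both sides. Every other level is a single point on those geometries. Before any energy I fix the convention: what follows is electronic energy at B3LYP-D3(BJ)/def2-SVP in the gas phase wherever nothing else is named, with each barrier counted from the separated molecules.

How high is the barrier at the geometry's own level? What do the two other levels give for it?

The calculation gives the set: with the saddle point and the minima on both sides kept as optimised at B3LYP-D3(BJ)/def2-SVP, the barrier in electronic energy above the separated molecules in the gas phase comes to 27.9 kcal/mol at B3LYP-D3(BJ)/def2-SVP, 31.1 kcal/mol at M06-2X/def2-TZVP and 29.6 kcal/mol at ωB97M-V/def2-TZVP.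

How much does the number move against the geometry's own level? I take the levels in the same order. For the second level the calculation says that in electronic energy in the gas phase, the change from B3LYP-D3(BJ)/def2-SVP to M06-2X/def2-TZVP//B3LYP-D3(BJ)/def2-SVP raises the barrier, counted from the separated molecules, by 3.2 kcal/mol. For the third level it says that in electronic energy in the gas phase, the change from B3LYP-D3(BJ)/def2-SVP to ωB97M-V/def2-TZVP//B3LYP-D3(BJ)/def2-SVP raises the barrier, counted from the separated molecules, by 1.8 kcal/mol.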